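How high is the barrier of this step, and what should I allow for on the next step of its kind?

Take the step as drawn, `[H]/N=[CH:7]/[O:5]/[C:4](NO)=[CH:9]/C>>[H]/N=[CH:7]/[CH:9](C)[C:4](NO)=[O:5]`, and read off the groups on its reacting atoms. In this step a carbon-carbon bond forms, a carbon-oxygen bond breaks, a carbon-oxygen single bond becomes a double bond and a carbon-carbon double bond becomes a single bond; the steps of its class, steps that start from one molecule, taken from a public data set and computed anew, all share this pattern of bonds between the same elements. The class takes in which changing bonds share an atom and leaves out all else in a structure; in size the members go up to 10 non-hydrogen atoms.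

The reactant is an open chain with no ring in it. C7 bears one hydrogen and stands in a double bond to an imine nitrogen, which carries a hydrogen of its own. The single bond from C7 goes to O5, and O5 is the bridge between C7 and C4. C4 bears a hydroxyamino group, a nitrogen with one hydrogen and one hydroxyl on it, and stands in a double bond to C9. C9 bears one hydrogen and a methyl group.

In the step, C7-O5 breaks and C9-C7 forms as a new bond. C4-O5 rises to a double bond, and C9-C4 drops to a single bond. At the saddle point, C7, O5, C4 and C9 form a ring of four atoms. The product is new at two atoms: C9 is a saturated carbon joined to C7 and C4, and C4 is a carbonyl carbon that bears the hydroxyamino group.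

Electronic energies in the gas phase, barriers from the minimum at the reactant end of the path; both levels on geometries from B3LYP-D3(BJ)/def2-SVP. Between B3LYP-D3(BJ)/def2-SVP and ωB97M-V/def2-TZVP this step's barrier moves by +1.6 kcal/mol: from 45.8 kcal/mol to 47.4 kcal/mol. That move has a median of +1.4 kcal/mol in its class (82 steps computed alike) and runs from -0.2 kcal/mol to +2.8 kcal/mol in eight of ten: this step lies inside that span. The class moves by +1.4 kcal/mol in the median, by less than its allowance; on a single step the median may help or not; for a next step of this class computed alike, add the class's median to its barrier at B3LYP-D3(BJ)/def2-SVP and allow 1.6 kcal/mol either way for the barrier at ωB97M-V/def2-TZVP: of the steps counted, eight of ten or more bear that out. Taken as it is, this step's barrier at B3LYP-D3(BJ)/def2-SVP misses the one at ωB97M-V/def2-TZVP by 1.6 kcal/mol; with the median added the sum reads 47.2 kcal/mol and misses by 0.2 kcal/mol: within the allowance. This step is itself among the 82 steps counted.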